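Student: My notes quote several barriers for one saddle point, so how high is the barrier for this step?

Tutor: Start with the drawing: `FC(F)(F)c1ccc(/[CH:3]=[CH:4]/[O:7][CH2:9][C:2]#[CH:8])cc1>>FC(F)(F)c1ccc([C@@H:3]([CH:8]=[C:2]=[CH2:9])[CH:4]=[O:7])cc1`. C3 carries the aryl ring with its trifluoromethyl group, and C3 is double-bonded to C4. C4 holds O7, and O7 is joined to the methylene carbon C9. C9 is bonded to the alkyne carbon C2, and C8 is the terminal alkyne carbon.

As drawn, from left to right, this step is a propargyl Claisen-type [3,3]-sigmatropic rearrangement to an allene.

As drawn, C3-C8 forms and O7-C9 breaks. C4-O7 rises to a double bond, C3-C4 drops to a single bond, C9-C2 rises to a double bond, and C2-C8 drops to a double bond. In the transition state the reacting atoms form a ring of six atoms.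

Now reason from the structures, as a forecaster did with no calculation in hand. The forecaster pictured a cyclic shift with little charge separation. The forecaster reasoned that the aryl ring would lose its conjugation as C3 became saturated. The forecaster also reasoned that bending the alkyne toward an allene would add to the barrier. For the energy of the whole step, the forecaster argued that the strong new carbonyl bond would pay for the change. The allene and the lost conjugation should give some of that back. The forecaster concluded that the step would run downhill but not dramatically.

For what follows, the level is ωB97M-V/def2-TZVP//B3LYP-D3(BJ)/def2-SVP in the gas phase and the energies are given in electronic energy, unless something else is named; a barrier is counted from the reactant at its lowest located minimum. The calculation finds a barrier in electronic energy above the reactant at its lowest located minimum at ωB97M-V/def2-TZVP//B3LYP-D3(BJ)/def2-SVP in the gas phase that comes to 31.3 kcal/mol. The blind forecast of 31.0 kcal/mol for the barrier in electronic energy above the reactant at its lowest located minimum at ωB97M-V/def2-TZVP//B3LYP-D3(BJ)/def2-SVP in the gas phase came out 0.3 kcal/mol too low, which counts as a hit.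

One saddle point can carry several correct numbers, so hold the geometries fixed and vary the level. The barrier in electronic energy above the reactant at its lowest located minimum in the gas phase, always with the saddle point and the minima on both sides as optimised at B3LYP-D3(BJ)/def2-SVP, comes to 27.1 kcal/mol at B3LYP-D3(BJ)/def2-SVP, 24.3 kcal/mol at B3LYP-D3(BJ)/6-31G(d), 31.9 kcal/mol at M06-2X/6-31G(d), 33.3 kcal/mol at ωB97X-D/def2-SVP and 31.3 kcal/mol at ωB97M-V/def2-TZVP.

Next, set each level against the one that produced the geometries. Set against B3LYP-D3(BJ)/def2-SVP, B3LYP-D3(BJ)/6-31G(d)//B3LYP-D3(BJ)/def2-SVP lowers the barrier, counted from the reactant at its lowest located minimum, by 2.8 kcal/mol, both in electronic energy in the gas phase. In the other direction, set against B3LYP-D3(BJ)/def2-SVP, M06-2X/6-31G(d)//B3LYP-D3(BJ)/def2-SVP raises the barrier, counted from the reactant at its lowest located minimum, by 4.8 kcal/mol, both in electronic energy in the gas phase. Likewise, set against B3LYP-D3(BJ)/def2-SVP, ωB97X-D/def2-SVP//B3LYP-D3(BJ)/def2-SVP raises the barrier, counted from the reactant at its lowest located minimum, by 6.2 kcal/mol, both in electronic energy in the gas phase.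

Finally, where does the step lead? The step ends with a -20.1 kcal/mol reaction energy in electronic energy between the minima at the two ends of the path at ωB97M-V/def2-TZVP//B3LYP-D3(BJ)/def2-SVP in the gas phase. The calculation also shows a -19.6 kcal/mol reaction energy in electronic energy between the minima at the two ends of the path at B3LYP-D3(BJ)/def2-SVP in the gas phase. Then comes a -19.5 kcal/mol reaction energy in electronic energy between the separate, relaxed molecules of the two sides at ωB97M-V/def2-TZVP//B3LYP-D3(BJ)/def2-SVP in the gas phase. The blind forecast of -17.0 kcal/mol for the reaction energy in electronic energy between the separate, relaxed molecules of the two sides at ωB97M-V/def2-TZVP//B3LYP-D3(BJ)/def2-SVP in the gas phase came out 2.5 kcal/mol too high.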